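The reaction as drawn, `C[S@:3]([CH2:4][CH3:7])=[N:9]S(=O)(=O)c1ccccc1F>>[CH2:7]=[CH2:4].C[S:3][NH:9]S(=O)(=O)c1ccccc1F`, places three groups on sulfur S3: a methyl group, an ethyl group and the nitrogen N9, which is joined to S3 by a double bond. As drawn, from left to right, this step is a syn elimination of a sulfilimine over five centres, the nitrogen taking the beta hydrogen, giving an alkene and a sulfenamide. In the ethyl group, C4 is the methylene carbon bonded to S3, and C7 is the methyl end, which carries H7 and two further hydrogens. N9 bears one substituent, a sulfonyl group, whose sulfur is attached to a benzene ring. That ring has a fluorine on the carbon next to the point of attachment. The reactant is drawn with a defined configuration at S3, and the sulfenamide has none at that atom.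

H7 passes from C7 to N9: H7-C7 breaks and H7-N9 forms. C4-S3 breaks, and the two carbons of the ethyl group leave sulfur as ethene, `[CH2:7]=[CH2:4]`. C7-C4 rises to a double bond. In the sulfenamide, `C[S:3][NH:9]S(=O)(=O)c1ccccc1F`, S3 has two neighbours, its methyl carbon and N9, and the link to N9 is drawn single. N9 carried no hydrogen in the reactant; in the sulfenamide it is bonded to S3, H7 and the sulfonyl group.

The zero of every barrier is the reactant at its lowest located minimum; barriers are told in electronic energy, at B3LYP-D3(BJ)/def2-SVP; no structure was relaxed in a solvent model: each such model acts on the gas-phase geometries as they are. This step's barrier is 25.0 kcal/mol in the gas phase and 29.3 kcal/mol in a conductor-like polarizable continuum model of acetonitrile; the shift with the change of medium is +4.3 kcal/mol. Across the 75 steps counted in this class, a median shift of +3.2 kcal/mol is found, and a span of +1.2 kcal/mol to +4.6 kcal/mol for eight of ten; this step is one of the counted; it lies within that span. When a further step of the class is taken up, the barrier in the conductor-like model of acetonitrile is estimated as the one in the gas phase plus 3.2 kcal/mol; the margin that goes with the estimate is 2.0 kcal/mol (so far does the span reach from its median); the margin is on the shift alone, not on how true the continuum model is; with 2.0 kcal/mol of margin on 3.2 kcal/mol, eight cases of ten share the sign of the shift, while its size runs from +1.2 kcal/mol to +4.6 kcal/mol. Taking this step as the case, 25.0 kcal/mol plus 3.2 kcal/mol is 28.2 kcal/mol, beside 29.3 kcal/mol computed in the conductor-like model of acetonitrile; the gap, 1.1 kcal/mol, lies inside the margin; the barrier in the gas phase, left as it is, lies 4.3 kcal/mol from the value computed in the conductor-like model of acetonitrile. With the geometries unchanged, a better level, ωB97M-V/def2-TZVP, gives this step a gas-phase barrier of 36.4 kcal/mol.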